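How far along its path does the saddle point of this step lie, and where does that place the step among others of its class?

In the reaction as drawn, `C/[N+:9]([CH2-:3])=[CH:6]/C#N.C[C:1]#[C:8]C=O>>C[N:9]1[CH2:3][C:8](C=O)=[C:1](C)[C@H:6]1C#N`, a cyano group sits on C6, which also carries one hydrogen, and a methyl group sits on N9, the atom between C3 and C6. C3 is a methylene end with two hydrogens and the formal negative charge, and N9 bears the formal positive charge. On the other partner, a methyl group sits on C1 and an aldehyde group on C8, and these two carbons share the triple bond. As drawn, from left to right, this step is a 1,3-dipolar cycloaddition of an azomethine ylide to an alkyne.

The azomethine ylide `[CH2-:3]/[N+:9](C)=[CH:6]\C#N` offers a chain of three atoms, C3, N9 and C6, and its two carbon ends are the atoms that react. The alkyne `C[C:1]#[C:8]C=O` is a chain of four carbons, and its two middle carbons, C1 and C8, are the atoms that react. Two bonds form, and each joins an end of the ylide to a carbon of the alkyne. C6-C1 forms between the carbon with the cyano group and the carbon with the methyl group. C3-C8 forms between the methylene end and the carbon with the aldehyde group. As drawn, no bond breaks. C1-C8 drops from a triple to a double bond, and C6-N9 from a double to a single bond.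

The product is `C[C:1]1=[C:8](C=O)[CH2:3][N:9](C)[C@@H:6]1C#N`. Its ring has five members: N9, C3, C8, C1 and C6. The methyl group stays on N9, which now stands between the methylene carbon C3 and C6. The cyano group stays on C6, which keeps its hydrogen and is drawn with a defined configuration. The aldehyde group stays on C8 and the other methyl group on C1, and these two ring carbons carry the double bond. The formal charges of the ylide are gone from the drawn product. Read from the drawing, then, each of the four reacting carbons differs from the others in what it carries: two hydrogens on C3, a cyano group and a hydrogen on C6, a methyl group on C1, and an aldehyde group on C8.

Counted from the complex of the two partners, the energies are electronic, at B3LYP-D3(BJ)/def2-SVP in the gas phase; how far a bond has come is measured by the share made of its change in Wiberg bond order from end to end of the path. This step's barrier is 8.5 kcal/mol and its reaction energy -63.1 kcal/mol. The saddle point has C6-C1 at 2.25 Å (bond order 0.30) and C3-C8 at 2.50 Å (bond order 0.19). There the two forming bonds have come 24% of their way on the mean; in its class, 123 steps computed alike, the median is 21% and eight of ten lie between 15% and 23%: this step lies at the upper edge of that span. Of these steps the half with a reaction energy of -67.2 kcal/mol or under has its saddle points at a median of 19%, the other half at 22%: in this class the bonds have come less far at the saddle points of the more downhill steps; this step is of the less downhill half. Beside two other classes computed alike, from the most downhill on, each with its median reaction energy and the median of how far the bonds have come at its saddle points: this step's class, 123 steps: -67.2 kcal/mol, 21%; a six-electron ring closure of a dienylketene to a cyclohexa-2,4-dienone, 94 steps: -28.2 kcal/mol, 28%; a loss of dihydrogen from a cyclohexa-1,4-diene to an arene, 45 steps: -3.4 kcal/mol, 47%.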